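What is meant by "the barrier" of the step below, given that one saddle point can be quoted as several numbers, all of them correct?

In the reactant `C[SiH2:5][CH2:6]/[CH:4]=[CH:1]/c1cccc(Cl)c1`, Si5 carries a methyl group and two hydrogens, and it is bonded to the methylene carbon C6. C6 is joined to C4, and C4 is double-bonded to C1. C1 bears one hydrogen and a phenyl ring with a chlorine meta to the point of attachment. The reaction as drawn is `C[SiH2:5][CH2:6]/[CH:4]=[CH:1]/c1cccc(Cl)c1>>C[SiH2:5][C@@H:1](c1cccc(Cl)c1)[CH:4]=[CH2:6]`.

As drawn, from left to right, this step is a 1,3-silyl shift of an allylsilane.

Reading across the arrow, Si5-C1 forms and Si5-C6 breaks. C4-C1 drops to a single bond, and C6-C4 rises to a double bond. The silicon group thus passes from one end of the three-carbon chain C6, C4, C1 to the other, and the chlorophenyl ring stays as drawn on C1.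

Three things are open. How high does the saddle point stand above the reactant? From which starting point is that height counted? How far does the number move with the level of theory and with the medium?

For what follows, the level is ωB97M-V/def2-TZVP//B3LYP-D3(BJ)/def2-SVP in the gas phase and the energies are given in electronic energy, unless something else is named; a barrier is counted from the reactant at its lowest located minimum. The calculation finds a barrier of 48.2 kcal/mol above the reactant at its lowest located minimum, in electronic energy at ωB97M-V/def2-TZVP//B3LYP-D3(BJ)/def2-SVP in the gas phase.

The next matter is the starting point of the count. The reactant is one molecule, so no separated partners enter it. The path itself begins at a minimum of its own, and that minimum can also serve as a zero. Counted from there, the step has a barrier of 48.2 kcal/mol above the minimum at the reactant end of the path, in electronic energy at ωB97M-V/def2-TZVP//B3LYP-D3(BJ)/def2-SVP in the gas phase.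

Next comes the level of theory, with the geometries held. The barrier in electronic energy above the reactant at its lowest located minimum in the gas phase, always with the saddle point and the minima on both sides as optimised at B3LYP-D3(BJ)/def2-SVP, comes to 48.8 kcal/mol at B3LYP-D3(BJ)/def2-SVP, 51.5 kcal/mol at B3LYP/6-31G(d), 48.5 kcal/mol at M06-2X/6-31G(d) and 48.2 kcal/mol at ωB97M-V/def2-TZVP.

How far do two of these entries stand from the number at the geometry's own level? From B3LYP-D3(BJ)/def2-SVP to B3LYP/6-31G(d)//B3LYP-D3(BJ)/def2-SVP the barrier, counted from the reactant at its lowest located minimum, rises by 2.7 kcal/mol; both barriers are in electronic energy in the gas phase. From B3LYP-D3(BJ)/def2-SVP to M06-2X/6-31G(d)//B3LYP-D3(BJ)/def2-SVP the barrier, counted from the reactant at its lowest located minimum, moves by 0.3 kcal/mol, which counts as about the same; both barriers are in electronic energy in the gas phase.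

The last variation is the medium, tried with two solvents and two continuum models for each. At B3LYP-D3(BJ)/def2-SVP, in electronic energy, a conductor-like polarizable continuum model of acetonitrile in place of the gas phase lowers the barrier, counted from the reactant at its lowest located minimum, by 1.4 kcal/mol, and at B3LYP-D3(BJ)/def2-SVP, in electronic energy, the SMD (solvation model based on density) continuum model of acetonitrile in place of the gas phase lowers the barrier, counted from the reactant at its lowest located minimum, by 1.1 kcal/mol. At B3LYP-D3(BJ)/def2-SVP, in electronic energy, a conductor-like polarizable continuum model of toluene in place of the gas phase moves the barrier, counted from the reactant at its lowest located minimum, by 0.8 kcal/mol, which counts as about the same, and at B3LYP-D3(BJ)/def2-SVP, in electronic energy, the SMD (solvation model based on density) continuum model of toluene in place of the gas phase moves the barrier, counted from the reactant at its lowest located minimum, by 0.0 kcal/mol, which counts as about the same.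

Where does the step lead? It ends at the structure on the right of the arrow, with silicon on C1.

The step ends with a 4.3 kcal/mol reaction energy between the minima at the two ends of the path, in electronic energy at ωB97M-V/def2-TZVP//B3LYP-D3(BJ)/def2-SVP in the gas phase.

The path also shows a 6.2 kcal/mol reaction energy between the minima at the two ends of the path, in electronic energy at B3LYP-D3(BJ)/def2-SVP in the gas phase.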